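`C[CH:7]=[CH2:9].[H]/N=[C:6](\N)[C:4](C)=O`

Start with what hangs on the reacting atoms. C4 is a ketone carbon: it carries a methyl group and a doubly bonded oxygen, and its third neighbour is C6. C6 is the central carbon of an amidine unit, bearing an imine nitrogen with one hydrogen on it and an amino group. So in this molecule the acetyl group sits directly on the amidine carbon, and the two reacting carbons are already bonded to each other. The other molecule is propene. C7 is the alkene carbon that bears the methyl group and one hydrogen, and C9 is the unsubstituted methylene end, with two hydrogens. Written out with labels, the step is `C[CH:7]=[CH2:9].[H]/N=[C:6](\N)[C:4](C)=O>>[H]/N=[C:6](\N)[CH2:9][CH:7](C)[C:4](C)=O`. By its class are meant the steps of two public data sets, computed anew, that share its pattern of bonds formed, broken and changed in order between the same elements.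

Every bond that changes runs between two of these four carbons. C4-C6 breaks, which separates the acetyl carbon from the amidine carbon. C7-C4 forms, so the acetyl carbon ends up on the methyl-bearing alkene carbon. C9-C6 forms, so the amidine carbon ends up on the methylene end. C7-C9 drops to a single bond. Nothing happens to the nitrogens or the oxygen as drawn, and no hydrogen passes from one atom to another. At the saddle point the reacting atoms C4, C6, C7 and C9 make up a ring of four atoms. The product is an open chain in which propene's two alkene carbons sit between the old partners: C6 now bears C9 in place of C4, C9 is a methylene link, and C7 bears a methyl group, one hydrogen and the acetyl group.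

Electronic energies in the gas phase, barriers from the separated molecules; both levels on geometries from B3LYP-D3(BJ)/def2-SVP. This step's barrier reads 62.6 kcal/mol at M06-2X/def2-TZVP and 63.5 kcal/mol at ωB97M-V/def2-TZVP, a move by +0.9 kcal/mol. In its class, 189 steps computed alike, the same change comes to +0.1 kcal/mol in the median and to between -1.0 kcal/mol and +1.5 kcal/mol in eight of ten: this step lies inside that span. Between M06-2X/def2-TZVP and ωB97M-V/def2-TZVP the class's median move is small, +0.1 kcal/mol: on a next step of this class computed alike it is the allowance that counts: 1.4 kcal/mol around the barrier at M06-2X/def2-TZVP with the median added, as in eight of ten or more of these steps. For this step the sum is 62.7 kcal/mol and the barrier at ωB97M-V/def2-TZVP 63.5 kcal/mol: 0.8 kcal/mol apart, within the allowance; taken as it is, the barrier at M06-2X/def2-TZVP misses that at ωB97M-V/def2-TZVP by 0.9 kcal/mol; this step is one of the 189 steps counted.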